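What catches the eye in `[CH:8]#[N+:1][O-:5].CN(C)[C:7]#[C:3]C>>CN(C)[c:7]1[o:5][n:1][cH:8][c:3]1C` is the dimethylamino group on C7. The forecaster reasoned that this group would push electrons onto C3.

As drawn, from left to right, this step is a 1,3-dipolar cycloaddition of a nitrile oxide to an alkyne. Partner A is `[CH:8]#[N+:1][O-:5]`, which bears N1, O5 and C8, and partner B is `C[C:3]#[C:7]N(C)C`, which bears C3 and C7. In partner A, C8 carries one hydrogen and a triple bond to N1, and N1 carries O5, with a formal plus on N1 and a formal minus on O5. In partner B, C7 and C3 share a triple bond, and a methyl group sits on C3. The drawn product is a ring of five atoms, running C7, O5, N1, C8, C3 and back to C7. Two bonds form to make it, C8-C3 and O5-C7. The methyl group stays on C3, and the dimethylamino group stays on C7.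

The forecaster reasoned that C3 would be the nucleophilic end of the triple bond. It reasoned that C7 would take on positive character. The forecaster judged C8 to be the electrophilic end of partner A and O5 its nucleophilic end. The forecaster pictured C3 attacking C8 as the opening move. It expected O5 to be only beginning to swing toward C7 at that stage. The forecaster expected C8-C3 to be the shorter of the two contacts at the saddle point, and it expected O5-C7 to be much longer. The forecaster reasoned that a small gap between the orbitals of the partners should bring the transition state early. It argued that a long second contact and small changes inside partner A should mark the transition state as early too. The forecaster reasoned that the amino group should lower the barrier compared with a plain alkyne. It argued that ordering the two partners and losing the linear shape of the alkyne should still leave a hurdle in free energy.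

Now the calculation. The saddle point on this path has a single imaginary frequency of 363i cm-1, and the path runs in one stage.

The contact between the two carbons is the place to start. The optimised structure has C8-C3 measuring 2.06 Å at the transition state. The forecast of 2.15 Å for C8-C3 came out 0.09 Å too long, which counts as a hit. At the oxygen end, the same structure has O5-C7 measuring 3.27 Å. The forecast of 2.75 Å for O5-C7 came out 0.52 Å too short. The closed ring gives the yardstick for both contacts: C8-C3 measuring 1.42 Å at the product end of the path and O5-C7 measuring 1.35 Å.

Distances are one way to judge progress, and electron sharing is another. By bond order is meant the Wiberg bond order in the IAO basis, by charge the IAO charge, at B3LYP-D3(BJ)/def2-SVP. On that measure, the bond order of C8-C3 at the transition state, 0.35, is larger than that of O5-C7, 0.08. The bonds already present in the partners show a bond order of 1.37 for N1-O5 at the transition state, a bond order of 2.14 for C8-N1 and a bond order of 2.34 for C3-C7. Scaled to the whole change, C8-C3 stands at 27% of its change in bond order, and O5-C7 stands at 7% of its change in bond order. The two forming bonds have made 17% of their change in bond order on average. The calculation rates the balance between them with a synchronicity of 0.44 at the transition state. C8-C3 is further along than O5-C7 at the transition state. The motion across the saddle point tells the same kind of thing: C8-C3 makes up 94% of the stretching of the two forming bonds in the imaginary mode, and O5-C7 makes up 6% of the stretching of the two forming bonds in the imaginary mode. Along the path C8-C3 changes before O5-C7. Turning to the position of the saddle point along the path, the blind forecast that the transition state would be early holds: the transition state is early.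

Next comes the charge passing between the molecules. Partner B has given up 0.23 e of charge at the transition state, and partner A has taken up 0.23 e of charge at the transition state. Atom by atom, C8 shows a charge of -0.19 e on C8 at the reactant end of the path and then a charge of -0.15 e on C8 at the transition state. Its new partner C3 shows a charge of -0.16 e on C3 at the reactant end of the path and then a charge of -0.10 e on C3 at the transition state. At the other end of the new ring, O5 shows a charge of -0.36 e on O5 at the reactant end of the path and then a charge of -0.42 e on O5 at the transition state.

That leaves the energies. The level is ωB97M-V/def2-TZVP//B3LYP-D3(BJ)/def2-SVP in the gas phase, the energies are given in free energy (low modes after Grimme, 1 M) and a barrier is counted from the complex of the two partners, unless something else is named. The orbitals come ahead of the heights, with the HOMO of partner B at -5.2 eV at B3LYP-D3(BJ)/def2-SVP and the LUMO of partner A at 0.3 eV at B3LYP-D3(BJ)/def2-SVP. The opposite pairing has the HOMO of partner A at -7.5 eV at B3LYP-D3(BJ)/def2-SVP and the LUMO of partner B at 1.5 eV at B3LYP-D3(BJ)/def2-SVP. The gap from the HOMO of partner B to the LUMO of partner A at B3LYP-D3(BJ)/def2-SVP, 5.6 eV, is smaller than the gap from the HOMO of partner A to the LUMO of partner B at B3LYP-D3(BJ)/def2-SVP, 9.0 eV.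

Across the whole path the calculation has a reaction energy that comes to -76.1 kcal/mol between the minima at the two ends of the path, in free energy (low modes after Grimme, 1 M) at ωB97M-V/def2-TZVP//B3LYP-D3(BJ)/def2-SVP in the gas phase.

The last item is the climb itself, and the step has a barrier that comes to 18.4 kcal/mol above the complex of the two partners, in free energy (low modes after Grimme, 1 M) at ωB97M-V/def2-TZVP//B3LYP-D3(BJ)/def2-SVP in the gas phase. The blind forecast of 14.0 kcal/mol for the barrier in free energy (low modes after Grimme, 1 M) above the complex of the two partners at ωB97M-V/def2-TZVP//B3LYP-D3(BJ)/def2-SVP in the gas phase came out 4.4 kcal/mol too low.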